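In `C1CC1[C:8]#[N+:1][O-:2].CO/[CH:3]=[CH:9]/C=O>>CO[C@H:3]1[O:2][N:1]=[C:8](C2CC2)[C@@H:9]1C=O`, C8 carries a cyclopropyl group and is joined by a triple bond to N1, and N1 in turn carries O2. As drawn, N1 bears a positive formal charge and O2 a negative one. The three atoms C8, N1 and O2 make up a nitrile oxide, whose two ends are C8 and O2. The other reactant, `CO/[CH:3]=[CH:9]/C=O`, has its double bond between C3 and C9. C3 carries a methoxy group, C9 carries a formyl group, and the two groups stand trans across the double bond as drawn. Each end of the nitrile oxide thus has a carbon of the double bond to bond with, and the product `CO[C@H:3]1[O:2][N:1]=[C:8](C2CC2)[C@@H:9]1C=O` shows which pairing is at issue here. C8 is bonded to C9, the carbon with the formyl group, and O2 is bonded to C3, the carbon with the methoxy group. Reading round the new ring of the product gives O2, N1, C8, C9 and C3, five atoms in all. The methoxy, formyl and cyclopropyl groups stay outside this ring as substituents, and the three-membered ring of the cyclopropyl group is carried through unchanged. The formal charges on N1 and O2 are gone in the drawn product, and C3 and C9 become stereocentres, each with a hydrogen and three other different groups. At the saddle point the reacting atoms form a ring of five atoms, and the carbonyl of the formyl group lies s-trans to the reacting double bond beside it. Each number in a solvent rests on single points at the gas-phase geometries, in electronic energy at B3LYP-D3(BJ)/def2-SVP, and is set against the gas phase; the barrier is counted from the complex of the two partners; up to 0.5 kcal/mol counts as about the same. For this addition the calculation gives a barrier of 14.7 kcal/mol in the gas phase. The conductor-like model lowers the barrier by 0.2 kcal/mol in acetonitrile and lowers it by 0.1 kcal/mol in toluene: both count as about the same as in the gas phase. SMD leaves the barrier unchanged to the tenth of a kcal/mol in acetonitrile and raises it by 0.5 kcal/mol in toluene: both count as about the same as in the gas phase. Between the conductor-like model and SMD the barrier differs most for toluene: by 0.6 kcal/mol, SMD's being the higher. By charge is meant the IAO charge. The labelled atoms are C8, the carbon bearing the cyclopropyl group; N1 and O2, the nitrogen and oxygen of the nitrile oxide; and C3 and C9, the carbons of the double bond bearing the methoxy and formyl groups: C8-C9 forms, O2-C3 forms, C8-N1 drops to a double bond and C9-C3 drops to a single bond. Signs aside, the labelled atoms bear about as much charge at the transition state as at the reactant end of the path. Of every 100 steps computed alike whose labelled atoms bear about as much charge, signs aside, at the transition state, acetonitrile in the conductor-like model lowers the barrier in 51, leaves it about the same in 33 and raises it in 16: this step is one of the 33 with about the same barrier; in SMD acetonitrile leaves this step's barrier about the same.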